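`FC(F)(F)/[CH:3]=[CH:6]/[O:8][CH2:5][CH:9]=[CH2:4]`

Start with what sits on the reacting atoms. C3 carries the trifluoromethyl group and one hydrogen, and a double bond joins it to C6. C6 carries one hydrogen and the ether oxygen O8. Beyond O8 comes the methylene carbon C5, then C9 with its one hydrogen, then the methylene end C4, and a second carbon-carbon double bond joins C9 to C4. The trifluoromethyl group is the one substituent other than hydrogen on this six-atom stretch, and it stands on a reacting atom. The starting ether, with its labels, is `FC(F)(F)/[CH:3]=[CH:6]/[O:8][CH2:5][CH:9]=[CH2:4]`.

In this step the two ends of the stretch, C3 and C4, meet. C3-C4 forms and O8-C5 breaks. The other bonds of the stretch change with them: C6-O8 rises to a double bond, C5-C9 rises to a double bond, C3-C6 drops to a single bond and C9-C4 drops to a single bond. At the transition state the atoms C3, C6, O8, C5, C9 and C4 form a ring of six atoms, in a chair.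

The product is `FC(F)(F)[C@@H:3]([CH2:4][CH:9]=[CH2:5])[CH:6]=[O:8]`, an open-chain aldehyde. The ether link is gone, and O8 is now the aldehyde oxygen on C6, which keeps its hydrogen. C3 keeps the trifluoromethyl group and its hydrogen, and its other two neighbours are the aldehyde carbon C6 and the methylene carbon C4. That makes four different groups on C3, and the product is drawn with one definite configuration at this centre. From C4 the chain runs on to C9 and ends at C5, which is now the methylene end of the chain's double bond.

For this reaction's class there is a card, counted over 53 reactions that we computed ourselves; as drawn, each is a Claisen-type [3,3]-sigmatropic rearrangement of an allyl vinyl or allyl aryl ether, sulfide or amine, and each has a path that joins its two ends; all of them are computed here along the path that passes through a chair-shaped saddle point, start from a 1-substituted allyl vinyl ether, and vary in the (E) group on the end carbon of the vinyl part. The level is ωB97M-V/def2-TZVP//B3LYP-D3(BJ)/def2-SVP in the gas phase, the energies are electronic, and a barrier counts from the minimum at the reactant end of the path. On the card the middle eight tenths of the barriers run from 28.3 kcal/mol to 32.2 kcal/mol, around a median of 30.5 kcal/mol. How far such an estimate carries, the members show: left out in turn and given the median of the others, they are missed by 1.0 kcal/mol on the mean; for 79% of them the estimate lies within two kcal/mol. The card's estimate for this reaction, made without it, comes to 30.5 kcal/mol. Computed for this reaction itself, the barrier is 32.0 kcal/mol. Against the card's middle eight tenths this barrier lies inside the span. The estimate is 1.5 kcal/mol too low; this miss is about as large as the card's mean error, 1.0 kcal/mol. At the saddle point, C3-C4 measures 2.35 Å to 2.40 Å in eight of ten of the card's reactions, 2.37 Å by the card's estimate and 2.35 Å in the calculation; O8-C5 measures 1.92 Å to 1.98 Å in eight of ten of the card's reactions, 1.95 Å by the card's estimate and 1.93 Å in the calculation. The saddle point is central, judged by how far the bond changes have come.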